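The groups at the reacting atoms can be read from the reaction as drawn, `C[C:2]#[N+:7][N-:4]c1ccccc1.CC(=O)[C:9]#[CH:5]>>CC(=O)[c:9]1[n:4](-c2ccccc2)[n:7][c:2](C)[cH:5]1`.

As drawn, from left to right, this step is a 1,3-dipolar cycloaddition of a nitrile imine to an alkyne.

What does the first molecule bring? It is the nitrile imine, a chain of three atoms, C2, N7 and N4, with a positive formal charge on N7 and a negative formal charge on N4. A methyl group sits on C2, and a phenyl group sits on N4. C2-N7 is drawn as a triple bond.

What does the second molecule bring? It is a terminal alkyne, with C9 and C5 as the two carbons of its triple bond. C9 carries an acetyl group, and C5 carries a hydrogen.

What stands on the right? A single neutral molecule, a pyrazole, whose five-membered ring holds three carbons and two nitrogens.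

Which bonds are new? Two bonds form. C2-C5 forms between the methyl-bearing carbon of the nitrile imine and the hydrogen-bearing carbon of the alkyne. N4-C9 forms between the phenyl-bearing nitrogen and the acetyl-bearing carbon. The acetyl and phenyl groups stand on adjacent ring atoms in the product.

Which bonds are gone? No drawn bond breaks outright. With the ring written in alternating single and double bonds, C2-N7 is drawn double on the right, and C5-C9, triple on the left, is drawn double there too.

Geometries, harmonic frequencies and energies are all computed at B3LYP-D3(BJ)/def2-SVP in the gas phase; both reaction energies are taken between the separate, relaxed molecules of the two sides, the reactant side's energy being taken off the product side's; throughout this class two molecules become one.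

The electronic reaction energy of this step, -109.1 kcal/mol, becomes -103.4 kcal/mol with zero-point energy: the correction amounts to +5.7 kcal/mol.

The correction is a change in zero-point energy, the energy that every vibration keeps even at absolute zero: where two molecules join, part of their translation and rotation turns into new vibrations, which add to the product side's zero-point energy.

Taking every class together, over 22,029 computed steps in which two molecules become one, none larger than 28 non-hydrogen atoms, +4.5 kcal/mol is the median correction, and from +3.4 kcal/mol to +5.6 kcal/mol lie four in five; a step of an unknown class can go by this: add 4.5 kcal/mol to its electronic reaction energy, give or take 1.1 kcal/mol. That margin comes from the classes counted, most of them cycloadditions, and holds less often outside them.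

Within the class, over 384 counted steps, the correction has its median at +5.8 kcal/mol; +5.3 kcal/mol to +7.0 kcal/mol holds four of five; this step's own correction lies inside that range.

To estimate the reaction energy with zero-point energy of a further step of this class, add 5.8 kcal/mol to its electronic reaction energy and allow 1.2 kcal/mol, as far as that range reaches from the median; the two margins come from how far the corrections scatter; the error of the level itself is in neither.

Here the rule by the count of molecules yields -104.6 kcal/mol and the calculation -103.4 kcal/mol: a gap of 1.2 kcal/mol, outside that rule's margin of 1.1 kcal/mol.

The class's rule, worked likewise: -109.1 kcal/mol plus 5.8 kcal/mol gives -103.3 kcal/mol, 0.1 kcal/mol from the computed -103.4 kcal/mol, inside the class's margin of 1.2 kcal/mol; of the two the class's rule lands nearer.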